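`C[C:5](C)=[C:4]=O.C[C:7]#[C:2]c1ccoc1`

Two methyl groups sit on C5 of `C[C:5](C)=[C:4]=O`, and its neighbour C4 carries the oxygen. In `C[C:7]#[C:2]c1ccoc1`, C7 bears a methyl group and C2 bears the furan ring. The product side is drawn as `C[C:5]1(C)[C:4](=O)[C:2](c2ccoc2)=[C:7]1C`. The new bonds are C5-C7 and C4-C2. C5-C4 drops to a single bond, and C7-C2 drops from a triple to a double bond. The product holds a four-membered ring with a ketone in it.

The step drawn here, read from left to right, is a [2+2] cycloaddition of a ketene with an alkyne to a cyclobutenone.

A chemist looking at these groups would weigh them against each other. The forecaster reasoned that the furan ring on C2 would help the attack on C4 and lower the barrier. The forecaster judged that the two methyl groups on C5 would make the ketene somewhat less reactive. The forecaster thought that an alkyne would be a poorer partner than an alkene because its triple bond is stiffer. For the overall energy, the forecaster reasoned that two new sigma bonds should outweigh two lost pi bonds and the cost of the small ring. A conjugated ketone with an aryl group on it was expected to leave the step clearly downhill.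

Now for the calculation. Energies are given in electronic energy at ωB97M-V/def2-TZVP//B3LYP-D3(BJ)/def2-SVP in the gas phase, unless something else is named, and a barrier is counted from the separated molecules. The saddle point shows a barrier of 25.1 kcal/mol in electronic energy above the separated molecules at ωB97M-V/def2-TZVP//B3LYP-D3(BJ)/def2-SVP in the gas phase. The blind forecast of 25.0 kcal/mol for the barrier in electronic energy above the separated molecules at ωB97M-V/def2-TZVP//B3LYP-D3(BJ)/def2-SVP in the gas phase came out 0.1 kcal/mol too low, which counts as a hit.

Zero-point energy is the vibrational energy that a molecule keeps even at absolute zero. With that term the saddle point shows a barrier of 25.4 kcal/mol in electronic energy with zero-point energy above the separated molecules at ωB97M-V/def2-TZVP//B3LYP-D3(BJ)/def2-SVP in the gas phase. Enthalpy gives a barrier of 24.8 kcal/mol in enthalpy above the separated molecules at ωB97M-V/def2-TZVP//B3LYP-D3(BJ)/def2-SVP in the gas phase. Free energy brings a barrier of 39.1 kcal/mol in free energy (harmonic, 1 atm) above the separated molecules at ωB97M-V/def2-TZVP//B3LYP-D3(BJ)/def2-SVP in the gas phase. The Grimme treatment of low modes gives a barrier of 39.1 kcal/mol in free energy (low modes after Grimme, 1 atm) above the separated molecules at ωB97M-V/def2-TZVP//B3LYP-D3(BJ)/def2-SVP in the gas phase. A change of standard state gives a barrier of 37.2 kcal/mol in free energy (harmonic, 1 M) above the separated molecules at ωB97M-V/def2-TZVP//B3LYP-D3(BJ)/def2-SVP in the gas phase. With both changes the figure is a barrier of 37.2 kcal/mol in free energy (low modes after Grimme, 1 M) above the separated molecules at ωB97M-V/def2-TZVP//B3LYP-D3(BJ)/def2-SVP in the gas phase.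

Up to here the count has started from the separated molecules. The two partners also form a complex, a minimum at the reactant end of the path. That start gives a barrier of 28.9 kcal/mol in electronic energy above the complex of the two partners at ωB97M-V/def2-TZVP//B3LYP-D3(BJ)/def2-SVP in the gas phase. The same start in free energy gives a barrier of 32.8 kcal/mol in free energy (harmonic, 1 atm) above the complex of the two partners at ωB97M-V/def2-TZVP//B3LYP-D3(BJ)/def2-SVP in the gas phase. Counted from the complex of the two partners the barrier in electronic energy at B3LYP-D3(BJ)/def2-SVP in the gas phase is 5.4 kcal/mol higher than counted from the separated molecules. Keep basis-set superposition in mind: with a double-zeta basis, partners that sit close use each other's basis functions, so the complex and the saddle point both come out a few kcal/mol too low relative to the separated molecules.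

Where does the step lead? The path ends with a -42.4 kcal/mol reaction energy in electronic energy between the minima at the two ends of the path at ωB97M-V/def2-TZVP//B3LYP-D3(BJ)/def2-SVP in the gas phase. The same path also shows a -42.4 kcal/mol reaction energy in electronic energy between the minima at the two ends of the path at B3LYP-D3(BJ)/def2-SVP in the gas phase. The step has a -46.3 kcal/mol reaction energy in electronic energy between the separate, relaxed molecules of the two sides at ωB97M-V/def2-TZVP//B3LYP-D3(BJ)/def2-SVP in the gas phase. The blind forecast of -36.0 kcal/mol for the reaction energy in electronic energy between the separate, relaxed molecules of the two sides at ωB97M-V/def2-TZVP//B3LYP-D3(BJ)/def2-SVP in the gas phase came out 10.3 kcal/mol too high.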